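Seeing `C=CCOC(=C)COC` beside `C=CCCC(=O)COC`, the forecaster thought at once of an allyl group moving from oxygen to carbon. The labelled reaction is `COC[C:7]([O:2][CH2:1][CH:4]=[CH2:8])=[CH2:6]>>COC[C:7](=[O:2])[CH2:6][CH2:8][CH:4]=[CH2:1]`. In the reactant, O2 links the allyl carbon C1 to C7. C7 carries the methoxymethyl group and a double bond to the terminal methylene C6. At the other end of the allyl unit stands the terminal methylene C8, joined to C1 through C4. C6-C8 forms and O2-C1 breaks. In the drawn structures C7-O2 rises to a double bond, and C1-C4 rises to a double bond. C6-C7 drops to a single bond, and C4-C8 drops to a single bond. The six reacting atoms make up a ring at the transition state, and its shape is a chair.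

The forecaster reasoned that turning an enol ether into a ketone should release much energy. It reasoned that the methoxymethyl group on C7 would act only inductively, so that the barrier should stay close to that of the unsubstituted parent. The forecaster assumed that a dispersion-corrected hybrid functional in a small basis set would give a value near the usual one for the parent ether. On geometry, the forecaster pictured a saddle point at which both changing bonds would still be long. The forecaster argued that the carbon-oxygen bond would be stretched only moderately and that the new carbon-carbon bond would remain unformed. From these two points and the expected release of energy, the forecaster concluded that the transition state would be early.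

The geometry comes first. The breaking bond starts with O2-C1 measuring 1.42 Å at the reactant end of the path, and the optimised saddle point has O2-C1 measuring 1.88 Å at the transition state. For this bond, the forecast of 1.95 Å for O2-C1 came out 0.07 Å too long, which counts as a hit. The new bond appears at the saddle point with C6-C8 measuring 2.34 Å, on its way to C6-C8 measuring 1.54 Å at the product end of the path. The blind forecast of 2.25 Å for C6-C8 at the transition state came out 0.09 Å too short, which counts as a hit.

How far have the electrons moved at this geometry? A convention is needed here: by bond order is meant the Wiberg bond order in the IAO basis, by charge the IAO charge, at B3LYP-D3(BJ)/def2-SVP. The ring at the saddle point carries a bond order of 0.31 for C6-C8 at the transition state and a bond order of 0.47 for O2-C1. Expressed as progress, C6-C8 stands at 32% of its change in bond order, and O2-C1 stands at 50% of its change in bond order. On the side of the ring that holds the oxygen atom, the calculation shows a bond order of 1.34 for C7-O2 and a bond order of 1.50 for C6-C7. The allyl side has a bond order of 1.36 for C1-C4 and a bond order of 1.56 for C4-C8. The two forming and breaking bonds have made 41% of their change in bond order on average. The computed path adds a synchronicity of 0.77 at the transition state, and along the path the bonds change in one stage. As to the place of the saddle point on the path, the blind forecast that the transition state would be early does not hold: the saddle point is central.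

The charges can be followed on the two atoms of the breaking bond. O2 goes from a charge of -0.34 e on O2 at the reactant end of the path to a charge of -0.43 e on O2 at the transition state. C1 goes from a charge of -0.04 e on C1 at the reactant end of the path to a charge of -0.12 e on C1 at the transition state.

The energies remain, and for them the level is PBE0-D3(BJ)/def2-SVP//B3LYP-D3(BJ)/def2-SVP in the gas phase and the energies are given in enthalpy, unless something else is named; a barrier is counted from the reactant at its lowest located minimum. The rearrangement comes with a -21.7 kcal/mol reaction energy in enthalpy between the separate, relaxed molecules of the two sides at PBE0-D3(BJ)/def2-SVP//B3LYP-D3(BJ)/def2-SVP in the gas phase. A continuum has been tried as well: going from the gas phase to a conductor-like polarizable continuum model of acetonitrile at B3LYP-D3(BJ)/def2-SVP, in electronic energy, lowers the barrier, counted from the reactant at its lowest located minimum, by 1.1 kcal/mol. Across the functionals, the barrier in enthalpy above the reactant at its lowest located minimum in the gas phase, always with the saddle point and the minima on both sides as optimised at B3LYP-D3(BJ)/def2-SVP, comes to 24.4 kcal/mol at B3LYP-D3(BJ)/def2-SVP, 24.5 kcal/mol at B3LYP/6-31G(d), 29.3 kcal/mol at M06-2X/6-31G(d), 28.9 kcal/mol at ωB97M-V/def2-TZVP and 26.8 kcal/mol at PBE0-D3(BJ)/def2-SVP. On the height of the barrier, the blind forecast of 28.0 kcal/mol for the barrier in enthalpy above the reactant at its lowest located minimum at PBE0-D3(BJ)/def2-SVP//B3LYP-D3(BJ)/def2-SVP in the gas phase came out 1.2 kcal/mol too high, which counts as a hit.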